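`COc1cccc([C@H:8]2[CH:2]=[C:5](C(F)(F)F)[O:7]2)c1`

A: Start with the groups on the reacting atoms. C8 carries one hydrogen and an aryl ring with a methoxy group on it. C2 carries one hydrogen and sits between C8 and C5. C5 carries the trifluoromethyl group, and O7 links C5 to C8.

B: What is the ring size?

A: The ring of the reactant is four-membered. The reaction as drawn is `COc1cccc([C@H:8]2[CH:2]=[C:5](C(F)(F)F)[O:7]2)c1>>COc1cccc(/[CH:8]=[CH:2]/[C:5](C(F)(F)F)=[O:7])c1`.

B: What do you call that?

A: As drawn, from left to right, this step is a four-electron ring opening of a 2H-oxete.

B: Which bonds have to change?

A: O7-C8 breaks. In the drawing, O7-C5 rises to a double bond, C2-C8 rises to a double bond, and C5-C2 drops to a single bond. The aryl ring stays on C8 and the trifluoromethyl group stays on C5.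

B: That leaves several open questions. How far has O7-C8 stretched at the saddle point, and do the other three bonds change along with it? Where between reactant and product does the saddle point lie?

A: Take the length of the breaking bond. The optimised reactant has an O7-C8 distance of 1.48 Å at the reactant end of the path, and the saddle point has an O7-C8 distance of 1.98 Å at the transition state.

B: And the bond orders?

A: By bond order is meant the Wiberg bond order in the IAO basis, by charge the IAO charge, at B3LYP-D3(BJ)/def2-SVP. The saddle point has an O7-C8 bond order of 0.48 at the transition state, an O7-C5 bond order of 1.31 and a C2-C8 bond order of 1.15. The fourth bond in the calculation shows a C5-C2 bond order of 1.55. O7-C8 stands at 50% of its change in bond order.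

B: So where does that place it on the path?

A: This is a central transition state. Along the path the bonds change in one stage.

B: What happens to the charges at the two ends of the breaking bond?

A: On the oxygen end, the calculation has O7 with a charge of -0.37 e at the reactant end of the path and O7 with a charge of -0.43 e at the transition state. On the carbon end, it has C8 with a charge of 0.12 e at the reactant end of the path and C8 with a charge of 0.09 e at the transition state.

B: How high is the barrier?

A: For the energies, what follows is electronic energy at ωB97M-V/def2-TZVP on geometries from B3LYP-D3(BJ)/def2-SVP in the gas phase wherever nothing else is named, with each barrier counted from the minimum at the reactant end of the path. The ring opening has a barrier in electronic energy above the minimum at the reactant end of the path at ωB97M-V/def2-TZVP//B3LYP-D3(BJ)/def2-SVP in the gas phase that comes to 18.7 kcal/mol.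

B: What does a continuum medium do to the barrier?

A: Going from the gas phase to a conductor-like polarizable continuum model of acetonitrile at B3LYP-D3(BJ)/def2-SVP, in electronic energy, lowers the barrier, counted from the reactant at its lowest located minimum, by 2.5 kcal/mol.

B: And where does the step end?

A: The step closes with a reaction energy of -27.9 kcal/mol in electronic energy between the minima at the two ends of the path at ωB97M-V/def2-TZVP//B3LYP-D3(BJ)/def2-SVP in the gas phase.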